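Start with the bonds that have to be made and broken in this reaction: `C1([C@](OC([C@@:5]([NH2+:6]CCC)([O-:3])OC)=C1)(c1ccncc1)C)=O.[nH:7]1cccc[c:11]1=[O:2]>>c1nccc([C@]2(C)C(=O)C=C([C@:5]([OH:3])([NH:6]CCC)OC)O2)c1.[OH:2][c:11]1cccc[n:7]1`. Look at the labels. O3-H7 and H6-O2 form, and N6-H6 and N7-H7 break. H6 sits on N6 in the reactants and on O2 in the products; H7 sits on N7 in the reactants and on O3 in the products. What happens here is a proton relay by way of 2-pyridone that turns a zwitterionic tetrahedral adduct into the neutral form.

What stands around these atoms? In the substrate, N6 carries a propyl group and a formal positive charge, and it is bonded to C5. C5 also bears O3, with its formal negative charge, a methoxy group and the ring with its carbonyl group. In the pyridone, H7 stands on the ring nitrogen N7, and O2 is doubly bonded to C11, the ring carbon next to N7.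

So what does the transition state look like? Begin with the reactant side, where you find N6-H6 of length 1.05 Å at the path's reactant end and N7-H7 measuring 1.05 Å in the path's first minimum. Which breaking bond is the shorter at the saddle point? N6-H6 at the saddle, 1.19 Å, is shorter than N7-H7, 1.28 Å. And the forming bonds? O3-H7 in the transition state, 1.20 Å, is shorter than H6-O2, 1.32 Å. On the product side you have O3-H7 of length 0.99 Å at the product end and H6-O2 measuring 0.99 Å at the path's end.

How much bond does each one carry at the saddle point? A note on the measure: the Wiberg bond orders stem from GFN2-xTB. The breaking bonds show a bond order of 0.56 for N6-H6 at the transition state and a bond order of 0.43 for N7-H7. The forming bonds show a bond order of 0.44 for O3-H7 and a bond order of 0.32 for H6-O2. Two carbon-oxygen bonds stand beside the reacting hydrogens, C5-O3 and O2-C11. What do they carry? You get a bond order of 1.12 for C5-O3 and a bond order of 1.35 for O2-C11.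

Now, what is the barrier? For the energies, numbers mean gas-phase free energy (1 atm, 298 K, low modes after Grimme), measured from the starting minimum, save where noted; at the start of the path the molecules lie together as a single complex. A neural network potential named OrbMol v2 gave both geometries and energies. The computation returns a 1.6 kcal/mol barrier. And where do the products lie? Computed for the whole step, there is a reaction energy that comes to -5.2 kcal/mol between the path's two minima, the products lying together as one complex. The barrier belongs to a single initial conformer. The potential imitates ωB97M-V with def2-TZVPD. To agree with DFT on steps of this kind, the energy of the saddle point was lowered by three tenths of a kcal/mol.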